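A: Two bonds change in `o1c(N2C3CCN(CC2)CC3)nc2cc(c[n:4]c12)-c1ccccc1.[CH3:1][Cl:2]>>C1N(c2oc3c(n2)cc(-c2ccccc2)c[n+:4]3[CH3:1])C2CCN(CC2)C1.[Cl-:2]`: N4-C1 forms and C1-Cl2 breaks.

B: What does the substrate offer?

A: It has a six-membered ring with one nitrogen, bearing the phenyl group and fused to a five-membered ring with oxygen and a second nitrogen. The nitrogen of the six-membered ring is N4. In the product N4 carries the methyl carbon C1 and a positive formal charge, and Cl2 is chloride.

B: And the name of the step?

A: What happens here is a displacement of halide from an alkyl halide by the ring nitrogen of a pyridine-type heteroarene.

B: One saddle point lies between those two sides. How high is it, in which kind of energy, and counted from what?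

A: Here is the convention for the plain case: the scale is gas-phase electronic energy, from the isolated molecules, except where stated. The source of energies and structures is OrbMol v2 (a neural network potential). The step faces a 32.9 kcal/mol barrier, in electronic energy, above the separated molecules. The path was traced from a single starting conformer.

B: That is the bare electronic energy. Which kind of energy comes next?

A: Free energy, with a special treatment of the low modes. In the treatment after Grimme, each vibration's entropy lies between that of a harmonic oscillator and that of a free rotor, the softer vibrations lying closer to the rotor, while zero-point energy and enthalpy stay harmonic.

B: How high is the saddle point on that footing?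

A: The step carries a 44.3 kcal/mol barrier, in free energy (Grimme's treatment of low modes, 298 K, 1 atm), above the isolated molecules. On the scale of free energy, the barrier from the separated molecules is 11.4 kcal/mol higher than in electronic energy.

B: Those figures count from the isolated molecules. What does the count from the two partners bound as a pair give?

A: The step then shows a 37.9 kcal/mol barrier, in electronic energy, above the complex of both partners. From the two partners' complex the electronic barrier is 5.0 kcal/mol higher than from the separated molecules. The free-energy figure for that case is a 39.2 kcal/mol barrier, in free energy, above the complex of both partners. The potential stands in for ωB97M-V/def2-TZVPD.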